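The forecaster could see the drawn structures, the bonds that change, the level of theory and the medium, and it could see no number from the calculation. The step, with labels on the reacting atoms, is `CC(=O)[N-:7][N+:2](C)=[CH2:9].OC[C:6]#[CH:5]>>CC(=O)[N:7]1[N:2](C)[CH2:9][C:6](CO)=[CH:5]1`. As drawn, from left to right, this step is a 1,3-dipolar cycloaddition of an azomethine imine to an alkyne. Partner A is `[CH2:9]=[N+:2](C)[N-:7]C(C)=O`, which bears N2, N7 and C9, and partner B is `[CH:5]#[C:6]CO`, which bears C5 and C6.

Read off the drawing, partner A is a chain of three atoms, C9, N2 and N7. N2 carries a methyl group and a formal positive charge. N7 carries an acetyl group and a formal negative charge. C9 is a methylene end, double-bonded to N2. Partner B has a terminal triple bond between C5 and C6, and C6 bears the hydroxymethyl group. The molecule on the right of the arrow is a five-membered ring. Going round it from N7, the atoms are N2, C9, C6, C5 and back to N7. No atom leaves, so the product holds every atom of both partners. C9-C6 and N7-C5 form, and C9-N2 drops to a single bond. C6-C5 is drawn triple in partner B and double in the ring. The hydroxymethyl group ends up on C6, next to C9, and the methyl and acetyl groups stay where they were.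

From these structures the forecaster began with the barrier. It reasoned that the acetyl group would pull the negative charge of N7 into the carbonyl and blunt that nitrogen. That should stabilize the dipole and raise the barrier. The forecaster judged the alkyne a fairly poor partner, and it expected that to raise the barrier further. On the lengths, the forecaster expected the strongly electrophilic C9 to lead, so C9-C6 should be the shorter of the two new bonds. N7-C5 should lag and stay the longer one. The forecaster thought the step strongly exothermic, since a new ring and two sigma bonds would replace two pi bonds. The forecaster concluded that the transition state should be central, with neither new bond more than partly made.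

Now to the calculation, and to the geometry before any energy. The reacting pair shows a single imaginary frequency of 305i cm-1. Along the path the bonds change in one stage. C9-C6 makes up 72% of the stretching of the two forming bonds in the imaginary mode, and N7-C5 makes up 28% of the stretching of the two forming bonds in the imaginary mode.

The two new bonds can be taken one at a time. The carbon-carbon bond comes out with C9-C6 at 2.30 Å at the transition state. The forecast of 2.20 Å for C9-C6 is 0.10 Å shorter than the calculated value and counts as a hit. On the nitrogen side the optimised structure has N7-C5 at 2.26 Å. The forecast of 2.40 Å for N7-C5 is 0.14 Å longer than the calculated value and counts as a hit. The finished bonds measure C9-C6 at 1.51 Å at the product end of the path and N7-C5 at 1.40 Å.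

Length is one yardstick, and bonding is another. By bond order is meant the Wiberg bond order in the IAO basis, by charge the IAO charge, at B3LYP-D3(BJ)/def2-SVP. How far have the bonds come? The forming pair shows a bond order of 0.27 for C9-C6 at the transition state and a bond order of 0.26 for N7-C5. Meanwhile the two multiple bonds stand at a bond order of 1.45 for C9-N2 and a bond order of 2.54 for C6-C5. C9-C6 has made 26% of its change in bond order, and N7-C5 has made 22% of its change in bond order. The two forming bonds have made 24% of their change in bond order on average. At the transition state, C9-C6 and N7-C5 are about equally far along. The balance between the two comes out as a synchronicity of 0.90 at the transition state. The blind forecast that the transition state would be central does not hold: the transition state is early.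

Next come the orbitals of the two partners. Partner A has the HOMO of partner A at -6.0 eV at B3LYP-D3(BJ)/def2-SVP and the LUMO of partner A at -1.7 eV at B3LYP-D3(BJ)/def2-SVP. Partner B has the HOMO of partner B at -7.5 eV at B3LYP-D3(BJ)/def2-SVP and the LUMO of partner B at 0.4 eV at B3LYP-D3(BJ)/def2-SVP. The gap from the HOMO of partner B to the LUMO of partner A at B3LYP-D3(BJ)/def2-SVP, 5.8 eV, is smaller than the gap from the HOMO of partner A to the LUMO of partner B at B3LYP-D3(BJ)/def2-SVP, 6.4 eV. On the charge side, partner A has given up 0.05 e of charge at the transition state, and partner B has taken up 0.05 e of charge at the transition state. The carbons can be followed one by one. C9 carries -0.17 e on C9 at the reactant end of the path and then -0.16 e on C9 at the transition state. C5 carries -0.23 e on C5 at the reactant end of the path and then -0.18 e on C5 at the transition state. C6 carries -0.07 e on C6 at the reactant end of the path and then -0.11 e on C6 at the transition state.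

What remains is the energy. Energies are given in electronic energy at PBE0-D3(BJ)/def2-TZVP//B3LYP-D3(BJ)/def2-SVP in the gas phase, unless something else is named, and a barrier is counted from the separated molecules. Start to finish, the step has a reaction energy in electronic energy between the separate, relaxed molecules of the two sides at PBE0-D3(BJ)/def2-TZVP//B3LYP-D3(BJ)/def2-SVP in the gas phase that comes to -68.1 kcal/mol. Getting the partners into shape has its price: the electronic distortion energy of partner A at B3LYP-D3(BJ)/def2-SVP in the gas phase, 12.0 kcal/mol, is larger than that of partner B, 7.3 kcal/mol. The 12.0 kcal/mol of electronic energy to distort partner A, the 7.3 kcal/mol of electronic energy to distort partner B and the electronic interaction energy of -12.3 kcal/mol between them add up to the barrier of 7.0 kcal/mol in electronic energy above the separated molecules at B3LYP-D3(BJ)/def2-SVP in the gas phase. Last comes a barrier of 8.7 kcal/mol in electronic energy above the separated molecules at PBE0-D3(BJ)/def2-TZVP//B3LYP-D3(BJ)/def2-SVP in the gas phase. The blind forecast of 17.0 kcal/mol for the barrier in electronic energy above the separated molecules at PBE0-D3(BJ)/def2-TZVP//B3LYP-D3(BJ)/def2-SVP in the gas phase lies 8.3 kcal/mol over the calculated value. On the same geometries the more reliable ωB97M-V/def2-TZVP gives this step a barrier of 12.1 kcal/mol and a reaction energy of -64.1 kcal/mol.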